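In `C[C:5]#[N+:7][CH-:2]/[CH:4]=[C:9](/c1cccc(F)c1)[CH3:1]>>C/[CH:5]=[N:7]/[CH:2]=[CH:4]\[C:9](c1cccc(F)c1)=[CH2:1]`, the bond H1-C5 forms and the bond H1-C1 breaks. As drawn, from left to right, this step is a [1,6] shift of hydrogen from a methyl group, cis to the dipole on the far carbon of the vinyl group, to the nitrile carbon of a C-vinyl nitrile ylide, giving a 2-azatriene. The six atoms C1, C9, C4, C2, N7 and C5 make up the chain along which the change runs, with H1 leaving the methyl carbon at one end and arriving at the nitrile carbon at the other. The drawn structures also show what happens to the bonds between. C1-C9 rises to a double bond. C9-C4 drops to a single bond. C4-C2 rises to a double bond. N7-C5 drops from a triple to a double bond. The reactant carries formal charges, positive on N7 and negative on C2, and the product as drawn carries none. C5 ends up bearing the former H1 beside its methyl group, and C9 keeps its fluorophenyl ring throughout.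

Three questions are open. How high is the barrier to this shift? What becomes of that number when the same structures are evaluated with other methods? Where does the step lead in energy?

A barrier needs a convention before it means anything: here the level is ωB97M-V/def2-TZVP//B3LYP-D3(BJ)/def2-SVP in the gas phase, energies are told in electronic energy and a barrier is measured from the reactant at its lowest located minimum, save where something else is named. The calculation finds a 13.9 kcal/mol barrier at ωB97M-V/def2-TZVP//B3LYP-D3(BJ)/def2-SVP in the gas phase, in electronic energy, above the reactant at its lowest located minimum.

The same saddle point and the same minima can be evaluated again with other methods, and each method returns its own value: on the geometries optimised at B3LYP-D3(BJ)/def2-SVP, the saddle point's and those of the minima on both sides, the barrier in electronic energy above the reactant at its lowest located minimum in the gas phase comes to 12.6 kcal/mol at B3LYP-D3(BJ)/def2-SVP, 14.5 kcal/mol at M06-2X/6-311+G(d,p), 15.5 kcal/mol at M06-2X/def2-TZVP, 11.0 kcal/mol at PBE0-D3(BJ)/def2-SVP and 13.9 kcal/mol at ωB97M-V/def2-TZVP. The comparison can also be made against the method that produced the geometries. Taking the first case, going from B3LYP-D3(BJ)/def2-SVP to M06-2X/6-311+G(d,p)//B3LYP-D3(BJ)/def2-SVP, in electronic energy in the gas phase, raises the barrier, counted from the reactant at its lowest located minimum, by 1.9 kcal/mol. For the second case, going from B3LYP-D3(BJ)/def2-SVP to M06-2X/def2-TZVP//B3LYP-D3(BJ)/def2-SVP, in electronic energy in the gas phase, raises the barrier, counted from the reactant at its lowest located minimum, by 2.9 kcal/mol. In the third case, going from B3LYP-D3(BJ)/def2-SVP to PBE0-D3(BJ)/def2-SVP//B3LYP-D3(BJ)/def2-SVP, in electronic energy in the gas phase, lowers the barrier, counted from the reactant at its lowest located minimum, by 1.6 kcal/mol.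

The remaining question concerns the end of the path. The step has a reaction energy of -16.7 kcal/mol at B3LYP-D3(BJ)/def2-SVP in the gas phase, in electronic energy, between the minima at the two ends of the path. It also has a reaction energy of -24.4 kcal/mol at ωB97M-V/def2-TZVP//B3LYP-D3(BJ)/def2-SVP in the gas phase, in electronic energy, between the minima at the two ends of the path.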